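Let us start at the reactant end, with both molecules drawn and every bond still as we draw it. On the left of the board stands `O[CH:2]=[O:1]`, on the right `C[C:3](O)([OH:5])[CH2:7]N`. In the right-hand molecule C3 carries a methyl group, two hydroxyl groups and the methylene C7, and C7 carries the amino group. One of the two hydroxyl groups is O5 with its hydrogen H5. In the left-hand molecule C2 is the carbonyl carbon and O1 the carbonyl oxygen.

Now the products: `C[C:3](O)=[O:5]` and `N[CH2:7][CH:2](O)[OH:1]`. We read the changes off the drawings. The bond C7-C3 breaks, and C2-C7 forms, so the aminomethyl group passes from one carbon to the other. The bond H5-O5 breaks, and O1-H5 forms, so the hydrogen passes from one oxygen to the other. C3-O5 rises to a double bond, and C2-O1 drops to a single bond. Going round the reacting atoms, we count C2, O1, H5, O5, C3 and C7, a ring of six atoms at the transition state.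

What do we want to know? Where on the path does the transition state lie? Does the hydrogen leave O5 and reach O1 in one motion? How high is the climb?

Two conventions go up in the corner of the board. On the scale we use for bonding, bond orders are Wiberg bond orders in the IAO basis. On the energies, unless something else is named, an energy here is an electronic energy at B3LYP-D3(BJ)/def2-SVP in the gas phase, and a barrier is counted from the complex of the two partners.

We walk from the reactant side and stop where there are two things to look at: the distance between C7 and each of its two carbons, and the position of H5 between its two oxygens. In the calculation, 25% into the stretch of the path in which the bonds change, the electronic energy at B3LYP-D3(BJ)/def2-SVP in the gas phase stands at 57.0 kcal/mol above the complex of the two partners; C2-C7 is 2.50 Å long (bond order 0.06), O1-H5 is 1.45 Å long (0.19), C7-C3 is 2.06 Å long (0.73), H5-O5 is 1.01 Å long (0.67).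

Next we ask where the top of the path comes. According to the computed path, the transition state comes at 46% of the stretch of the path in which the bonds change. As for its character, judged by how far the bond changes have come, the transition state is central.

We go over the top and stop again on the product side, with the same four bonds in view, asking on which carbon C7 now sits and on which oxygen H5 now sits. Here 75% into the stretch of the path in which the bonds change, the electronic energy at B3LYP-D3(BJ)/def2-SVP in the gas phase stands at 53.3 kcal/mol above the complex of the two partners; C2-C7 is 2.00 Å long (bond order 0.74), O1-H5 is 0.98 Å long (0.73), C7-C3 is 2.54 Å long (0.05), H5-O5 is 1.56 Å long (0.13).

The reader can set the two stops side by side, bond by bond.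

Now the hydrogen. It has one bond to give up and one to take on, and our question is how these two changes relate. The computed bond orders say that along the path H5-O5 and O1-H5 change together. At the top of the path itself, at the transition state, H5-O5 and O1-H5 are about equally far along.

How many stages does the whole journey have? By the computed profile, the path runs in one stage.

That leaves the height. The path we have just walked has a barrier of 76.3 kcal/mol in electronic energy above the complex of the two partners at B3LYP-D3(BJ)/def2-SVP in the gas phase. On the same geometries, the second method yields a barrier of 84.2 kcal/mol in electronic energy above the complex of the two partners at ωB97M-V/def2-TZVP//B3LYP-D3(BJ)/def2-SVP in the gas phase.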